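The first molecule has a benzene ring bearing a tert-butyl group, joined through an alkene to a carbonyl carbon; the amide nitrogen on that carbon holds a second benzene ring, itself fused to a dioxane ring: `c1cc(/C=[C:5](/[C:6](=[O:3])[NH:2][c:7]2[cH:8]cc3OCCOc3c2)[CH3:1])ccc1C(C)(C)C`, compound P. The second molecule has a benzene ring bearing a methyl ester, hydroxy groups and a chlorine, joined through a chain of methylene groups to a carbonyl carbon; the amide nitrogen on that carbon holds a pyrimidine ring: `c1ncnc[c:12]1[NH:10][C:13]([CH2:14]Cc1c(Cl)c(O)cc(O)c1C(=O)OC)=[O:9]`, compound Q.

The step, each time, is a rotation about the bond from carbon to nitrogen in an N-aryl amide. The moving parts share one pattern: C6 is bonded to O3 and N2, and N2 holds H2 and the ring carbon C7, while C13 is bonded to O9 and N10, and N10 holds H10 and the ring carbon C12. The origin of both energies and geometries is OrbMol v2 (a neural network potential). The moving parts differ in their neighbours. C5 is an alkene carbon that also holds the methyl carbon C1 and the aryl-bearing alkene carbon, whereas C14 is a methylene carbon. C7 belongs to a benzene ring with ether oxygens on it, whereas C12 belongs to a ring containing nitrogen atoms.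

Gas-phase electronic energy is meant, measured from the starting form. The rotation in the first molecule requires a climb of 13.0 kcal/mol to the saddle point for compound P. One starting conformer of each molecule was followed. The step of compound P ends 2.1 kcal/mol above its start. The same profile gives 10.9 kcal/mol for the reverse step of compound P. C7 and H2 of compound P trade places: C7 is on the side of O3 in the starting form, H2 in the final form. The dihedral angle O3-C6-N2-H2 of compound P goes from about 170° in the starting form to 69° at the top of the barrier and to about 5° in the final form. At the top of the barrier the dihedral angle O3-C6-N2-C7 of compound P comes to -59°; it is about -5° in the starting form and about -160° in the final form. At the top of the barrier both groups on N2 of compound P lean toward O3, one on each face of the carbonyl plane. C6-N2 of compound P reads 1.45 Å at the top of the barrier, against 1.37 Å in the starting form and 1.37 Å in the final form. The total of the bond angles around N2 of compound P goes from 360° in the starting form to about 340° at the top of the barrier and to 359° in the final form. C5-C6 of compound P turns as well on the way. The departure from flat about C5-C6 of compound P reads about 0° at the top of the barrier, against about 35° in the starting form and about 40° in the final form. A turn about N2-C7 of compound P comes with the motion. The twist about N2-C7 (zero when flat) of compound P reads about 40° at the top of the barrier, against about 15° in the starting form and about 40° in the final form.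

The second profile contains a climb of 18.1 kcal/mol to the saddle point for compound Q. The end of compound Q lies 5.0 kcal/mol above the start. The potential was trained to match ωB97M-V/def2-TZVPD. The side of O9 of compound Q is held by C12 in the starting form and by H10 in the final form. C13-N10 of compound Q moves from 1.37 Å through 1.45 Å at the top of the barrier to 1.38 Å. Each molecule has a single computed saddle point here, and others may exist. C14-C13 of compound Q turns as well on the way. N10-C12 of compound Q turns as well on the way.

From compound P to compound Q the barrier goes up by 5.1 kcal/mol. Set side by side, the axes carry different neighbours: an alkene carbon and a benzene ring in the first molecule, a methylene carbon and a pyrimidine ring in the second. These are different molecules, so a gap in barrier need not come from the axis alone.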